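Start with the drawing: `C1COC([C:8]#[CH:4])O1.C1CO[BH:3]O1>>C1COC(/[CH:8]=[CH:4]/[B:3]2OCCO2)O1`. The alkyne has a hydrogen on C4, and its other end, C8, carries a carbon that holds two oxygens. That carbon sits in a five-membered ring. In the second molecule, B3 carries H3 and two oxygens. Those oxygens belong to another five-membered ring, closed by boron and two carbons. Reading across, C4-B3 forms at the alkyne end with the hydrogen, C8-H3 forms at the end that bears the ring, and B3-H3 breaks. The carbon-carbon triple bond on the left is a double bond on the right. The step drawn here, read from left to right, is a hydroboration of an alkyne by a free monomeric borane, boron and hydrogen adding to one side over four centres.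

For a chemist planning this step, two plain things are open. How high is the barrier at this one saddle point? How far does that number differ from level to level?

The saddle point and the minima on both sides were optimised at B3LYP-D3(BJ)/def2-SVP, and every other level below is a single point on those structures. The level is B3LYP-D3(BJ)/def2-SVP in the gas phase, the energies are given in electronic energy and a barrier is counted from the complex of the two partners, unless something else is named. Here the calculation gives a barrier of 37.4 kcal/mol at B3LYP-D3(BJ)/def2-SVP in the gas phase, in electronic energy, above the complex of the two partners. Across the whole step it finds a -49.6 kcal/mol reaction energy at B3LYP-D3(BJ)/def2-SVP in the gas phase, in electronic energy, between the minima at the two ends of the path.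

Now the other names, one at a time. What does B3LYP-D3(BJ)/def2-TZVP give, with the part in front of the slash unchanged and another basis set behind it? The answer is a barrier of 40.1 kcal/mol at B3LYP-D3(BJ)/def2-TZVP//B3LYP-D3(BJ)/def2-SVP in the gas phase, in electronic energy, above the complex of the two partners. Beside it stands a -47.3 kcal/mol reaction energy at B3LYP-D3(BJ)/def2-TZVP//B3LYP-D3(BJ)/def2-SVP in the gas phase, in electronic energy, between the minima at the two ends of the path. Set against B3LYP-D3(BJ)/def2-SVP, B3LYP-D3(BJ)/def2-TZVP//B3LYP-D3(BJ)/def2-SVP raises the barrier, counted from the complex of the two partners, by 2.7 kcal/mol; both barriers are in electronic energy in the gas phase.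

Next comes another name in front of the slash, with two basis sets behind it. What does M06-2X/6-311+G(d,p) give? Out comes a barrier of 38.3 kcal/mol at M06-2X/6-311+G(d,p)//B3LYP-D3(BJ)/def2-SVP in the gas phase, in electronic energy, above the complex of the two partners. The step closes with a -46.5 kcal/mol reaction energy at M06-2X/6-311+G(d,p)//B3LYP-D3(BJ)/def2-SVP in the gas phase, in electronic energy, between the minima at the two ends of the path. Set against B3LYP-D3(BJ)/def2-SVP, M06-2X/6-311+G(d,p)//B3LYP-D3(BJ)/def2-SVP moves the barrier, counted from the complex of the two partners, by 0.9 kcal/mol: the two values count as about the same; both barriers are in electronic energy in the gas phase. The second basis set appears in M06-2X/def2-TZVP. That single point brings a barrier of 38.1 kcal/mol at M06-2X/def2-TZVP//B3LYP-D3(BJ)/def2-SVP in the gas phase, in electronic energy, above the complex of the two partners. For the two ends of the path it has a -46.1 kcal/mol reaction energy at M06-2X/def2-TZVP//B3LYP-D3(BJ)/def2-SVP in the gas phase, in electronic energy, between the minima at the two ends of the path. Set against B3LYP-D3(BJ)/def2-SVP, M06-2X/def2-TZVP//B3LYP-D3(BJ)/def2-SVP moves the barrier, counted from the complex of the two partners, by 0.7 kcal/mol: the two values count as about the same; both barriers are in electronic energy in the gas phase.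

Two names remain, ωB97M-V/def2-TZVP and ωB97X-D/def2-SVP. The first of them brings a barrier of 37.3 kcal/mol at ωB97M-V/def2-TZVP//B3LYP-D3(BJ)/def2-SVP in the gas phase, in electronic energy, above the complex of the two partners. With it comes a -48.0 kcal/mol reaction energy at ωB97M-V/def2-TZVP//B3LYP-D3(BJ)/def2-SVP in the gas phase, in electronic energy, between the minima at the two ends of the path. Set against B3LYP-D3(BJ)/def2-SVP, ωB97M-V/def2-TZVP//B3LYP-D3(BJ)/def2-SVP moves the barrier, counted from the complex of the two partners, by 0.1 kcal/mol: the two values count as about the same; both barriers are in electronic energy in the gas phase. The last single point has a barrier of 35.1 kcal/mol at ωB97X-D/def2-SVP//B3LYP-D3(BJ)/def2-SVP in the gas phase, in electronic energy, above the complex of the two partners. Its figure for the whole step is a -51.8 kcal/mol reaction energy at ωB97X-D/def2-SVP//B3LYP-D3(BJ)/def2-SVP in the gas phase, in electronic energy, between the minima at the two ends of the path. Set against B3LYP-D3(BJ)/def2-SVP, ωB97X-D/def2-SVP//B3LYP-D3(BJ)/def2-SVP lowers the barrier, counted from the complex of the two partners, by 2.3 kcal/mol; both barriers are in electronic energy in the gas phase.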